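As drawn, the two reactants are `C=O` and `N#N`. In the labelled form `O=[CH2:8]`, the reacting carbon C8 carries a doubly bonded oxygen, a spectator hydrogen and the hydrogen H8. The second reactant, `[N:3]#[N:9]`, has nothing but its two nitrogen atoms, N3 and N9, held by a triple bond and bearing no substituent. The product `O=[CH:8]/[N:3]=[N:9]\[H]` is one molecule, in which the formyl group sits on N3 and the former H8 sits on N9.

Setting reactants and product side by side gives the bookkeeping. C8-H8 breaks. C8-N3 forms, and N9-H8 forms. Between the two nitrogen atoms a triple bond is drawn in the reactant and a double bond in the product. The four reacting atoms C8, H8, N9 and N3 make a ring of four at the saddle point, and nothing is split off.

What would one expect from these structures alone? The forecaster reasoned that the nitrogen partner is very unreactive, with a strong triple bond. It reasoned that the bond from carbon to hydrogen is strong as well and, mistakenly, that nothing at C8 activates it; in fact the carbonyl oxygen makes it weaker than an alkane C-H bond. The forecaster held that two strong bonds would be traded for two weaker ones, and it thought that orbital overlap in a four-membered arrangement should be poor. The barrier was therefore expected to be very high. For the geometry, the forecaster pictured the breaking bond as clearly stretched, with H8 roughly between C8 and N9. The new bond from carbon to nitrogen should be partly made yet still longer than a single bond. The forecaster argued that the light hydrogen would move readily while the bond between heavy atoms would still be forming, so it expected the breaking bond to be further along than the new bond at C8.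

For the geometry, the calculation gives N9-H8 at 1.36 Å and C8-N3 at 1.78 Å and C8-H8 at 1.53 Å at the transition state. On the forming bond at carbon: the forecast of 1.78 Å for C8-N3 came out exactly right, which counts as a hit. On the breaking bond: the forecast of 1.40 Å for C8-H8 came out 0.13 Å too short, which counts as a hit.

Lengths alone do not say how far a bond has changed, and bond orders are the next thing to ask for. As to their definition, the charges are IAO charges and the bond orders are of Wiberg's kind, in the IAO basis, at B3LYP-D3(BJ)/def2-SVP on the data set's geometries. The calculation gives a bond order of 0.33 for C8-H8 at the transition state and a bond order of 0.55 for C8-N3. Expressed as shares of the change between reactant and product, C8-H8 has made 64% of its change in bond order, and C8-N3 has made 46% of its change in bond order. For the third bond of the ring, N9-H8 has made 53% of its change in bond order. The bond between the nitrogen atoms is described by a bond order of 2.25 for N3-N9. On the comparison that was ventured: the blind forecast that C8-H8 would be further along than C8-N3 at the transition state has the numbers leaning in its favour: the shares of bond-order change put C8-H8 ahead, though the lead is not wide enough on every measure for a firm call. Over the ring as a whole, the three forming and breaking bonds have made 55% of their change in bond order on average at the transition state, and the transition state is central.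

The remaining question is how high the saddle point stands. A convention is needed: unless something else is named, an energy here is an electronic energy at B3LYP-D3/TZVP in the gas phase, and a barrier is counted from the separate reactants, each as the data set optimised it on its own. The energies are the RGD1 data set's own, at B3LYP-D3/TZVP; the set assigned the saddle point to this reaction with a trained classifier and reports no path followed from it at a DFT level; bond orders and charges are ours, at B3LYP-D3(BJ)/def2-SVP on the data set's geometries. The calculation gives a barrier of 93.6 kcal/mol in electronic energy at B3LYP-D3/TZVP in the gas phase (above the separate reactants, each as the data set optimised it on its own). Against this value, the blind forecast of 88.0 kcal/mol for the barrier in electronic energy at B3LYP-D3/TZVP in the gas phase (above the separate reactants, each as the data set optimised it on its own) came out 5.6 kcal/mol too low. For the two sides, the calculation gives a reaction energy of 49.5 kcal/mol in electronic energy at B3LYP-D3/TZVP in the gas phase (between the molecules of the two sides, each as the data set optimised it on its own). For the back reaction, the calculation gives a reverse barrier of 44.1 kcal/mol in electronic energy at B3LYP-D3/TZVP in the gas phase (above the product as the data set optimised it on its own).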